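`COC(=O)[c:4]1c(=O)o[cH:9][cH:6][cH:2]1.C/[CH:8]=[CH:1]/[N+](=O)[O-]`

The bonds to be made are C4-C8 and C9-C1, and both stand between the two sides of `COC(=O)[c:4]1c(=O)o[cH:9][cH:6][cH:2]1.C/[CH:8]=[CH:1]/[N+](=O)[O-]>>COC(=O)[C@@:4]12C(=O)O[C@@H:9]([CH:6]=[CH:2]1)[C@H:1]([N+](=O)[O-])[C@H:8]2C`.

The step drawn here, read from left to right, is a Diels-Alder reaction of a 2-pyrone with an alkene.

The left side holds two molecules. The first, `COC(=O)c1cccoc1=O`, is a six-membered unsaturated lactone ring that carries a methyl ester group on one ring carbon. The second, `C/C=C/[N+](=O)[O-]`, is a nitro alkene: a carbon-carbon double bond drawn trans, with a methyl group on one end and a nitro group on the other. The right side holds a single molecule, `COC(=O)[C@]12C=C[C@H](OC1=O)[C@H]([N+](=O)[O-])[C@H]2C`, a bridged bicyclic lactone.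

At the lactone end of the step, C4 bears the methyl ester group and has no hydrogen, while C9 is the ring carbon bound to the lactone oxygen and bears one hydrogen. At the alkene end, C8 bears the methyl group and C1 bears the nitro group. The new bond C4-C8 joins the ester-bearing carbon to the methyl-bearing carbon, and the new bond C9-C1 joins the oxygen-bearing carbon to the nitro-bearing carbon.

No bond between two atoms has to be broken outright; what goes is double-bond character. C8-C1 drops to a single bond, and so do C4-C2 and C6-C9. C2-C6 rises to a double bond.

In the product, three two-atom bridges link C4 and C9: the lactone carbonyl carbon with its oxygen, C2 with C6, and C8 with C1. The drawing fixes the configuration at four carbons: C4, C9, C1 and C8.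

The class is one in which two molecules become one; each reaction energy is the difference between the separate, relaxed molecules of the two sides: what the product side has, less what the reactant side has; the level is B3LYP-D3(BJ)/def2-SVP in the gas phase, for geometries and harmonic frequencies too; 298.15 K, every species an ideal gas at 1 atm.

The electronic reaction energy of this step, -24.1 kcal/mol, becomes -5.3 kcal/mol in free energy: the correction amounts to +18.8 kcal/mol.

By itself the entropy term is +15.6 kcal/mol: of two molecules' translation and rotation only one molecule's is left in the product; the remaining +3.2 kcal/mol of the correction comes from zero-point energy and thermal enthalpy.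

Taking every class together, over 22,021 computed steps in which two molecules become one, none larger than 28 non-hydrogen atoms, the correction has a median of +18.1 kcal/mol, and four in five lie between +16.1 kcal/mol and +19.7 kcal/mol; where no class is known, add 18.1 kcal/mol to the electronic reaction energy and keep a margin of 2.0 kcal/mol. That count is mostly of cycloadditions, though, and a whole class of any kind can lie outside its margin, often at about 15 kcal/mol.

Counting this class alone, 317 steps give a median correction of +18.8 kcal/mol, four in five between +18.1 kcal/mol and +19.5 kcal/mol; this step's own correction lies inside that range.

On a further step of the class the estimate of the reaction energy in free energy is its electronic reaction energy plus 18.8 kcal/mol, give or take 0.7 kcal/mol (how far that range reaches from its median); both margins are on the correction between the two kinds of energy, neither on the level's own error.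

On this step, by the count of molecules alone, -24.1 kcal/mol plus 18.1 kcal/mol gives -6.0 kcal/mol, 0.7 kcal/mol from the computed -5.3 kcal/mol: inside the count's margin of 2.0 kcal/mol.

The class's rule on this step: -24.1 kcal/mol plus 18.8 kcal/mol gives -5.3 kcal/mol, which is the computed value to the tenth; on this step the class's rule is the closer of the two.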